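`COC(=O)[c:2]1o[cH:4][cH:3][cH:6]1.COC(=O)OC[CH:7]=[O:5]`

Look at the ring of six atoms in which the bonds change: C2, C6, C3, C4, C7 and O5, as labelled in `COC(=O)[c:2]1o[cH:4][cH:3][cH:6]1.COC(=O)OC[CH:7]=[O:5]>>COC(=O)OC[C@@H:7]1[C@@H:4]2O[C@@:2](C(=O)OC)([CH:6]=[CH:3]2)[O:5]1`. As drawn, from left to right, this step is a hetero-Diels-Alder reaction of a diene with a heterodienophile. What can you read off the drawing? C2 carries the ester group, and C2 and C4 are the two ring carbons next to the ring oxygen. C7 is the carbonyl carbon of the other molecule, and O5 is its oxygen. C4-C7 forms and C2-O5 forms, so two new bonds tie the two molecules into one. C7-O5 drops to a single bond. C4-C3 drops to a single bond, C6-C2 drops to a single bond, and C3-C6 rises to a double bond. The calculated saddle point of this step is exo.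

Now, what is still open? How high is the barrier? From where do you count it? What happens to the number when you change the level? And where does the step end?

Before we quote an energy, fix the convention: unless something else is named, barriers are counted from the separated molecules and given in electronic energy, in the gas phase, at ωB97M-V/def2-TZVP//B3LYP-D3(BJ)/def2-SVP. In the calculation, the saddle point carries a 24.5 kcal/mol barrier at ωB97M-V/def2-TZVP//B3LYP-D3(BJ)/def2-SVP in the gas phase, in electronic energy, above the separated molecules.

Is that the one possible starting point? The two molecules also meet in a complex, a minimum at the reactant end of the path. Start there, and the same saddle point carries a 31.6 kcal/mol barrier at ωB97M-V/def2-TZVP//B3LYP-D3(BJ)/def2-SVP in the gas phase, in electronic energy, above the complex of the two partners. How far apart do the two zeros lie at the level of the geometries? Counted from the complex of the two partners the barrier in electronic energy at B3LYP-D3(BJ)/def2-SVP in the gas phase is 10.4 kcal/mol higher than counted from the separated molecules. One caution: in a basis of this size each partner borrows the other's basis functions once the two are close, which lowers the complex and the transition state by a few kcal/mol against the separated molecules (basis-set superposition).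

Now go back to the separated molecules, keep every geometry fixed and change only the method behind the energy. On the geometries optimised at B3LYP-D3(BJ)/def2-SVP, the saddle point's and those of the minima on both sides, the barrier in electronic energy above the separated molecules in the gas phase comes to 23.4 kcal/mol at B3LYP-D3(BJ)/def2-SVP, 22.1 kcal/mol at B3LYP-D3(BJ)/6-31G(d), 27.1 kcal/mol at B3LYP-D3(BJ)/def2-TZVP, 25.6 kcal/mol at ωB97X-D/6-311+G(d,p) and 24.5 kcal/mol at ωB97M-V/def2-TZVP.

What does each swap do, measured against the level of the geometries? Going from B3LYP-D3(BJ)/def2-SVP to B3LYP-D3(BJ)/6-31G(d)//B3LYP-D3(BJ)/def2-SVP, in electronic energy in the gas phase, lowers the barrier, counted from the separated molecules, by 1.3 kcal/mol. Going from B3LYP-D3(BJ)/def2-SVP to B3LYP-D3(BJ)/def2-TZVP//B3LYP-D3(BJ)/def2-SVP, in electronic energy in the gas phase, raises the barrier, counted from the separated molecules, by 3.7 kcal/mol. Going from B3LYP-D3(BJ)/def2-SVP to ωB97X-D/6-311+G(d,p)//B3LYP-D3(BJ)/def2-SVP, in electronic energy in the gas phase, raises the barrier, counted from the separated molecules, by 2.2 kcal/mol.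

That leaves the last question: where does the step lead? The step has a reaction energy of 10.7 kcal/mol at ωB97M-V/def2-TZVP//B3LYP-D3(BJ)/def2-SVP in the gas phase, in electronic energy, between the minima at the two ends of the path. The path has a reaction energy of 19.5 kcal/mol at B3LYP-D3(BJ)/def2-SVP in the gas phase, in electronic energy, between the minima at the two ends of the path.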